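A: How high is the barrier when the saturated ring on this quinone moves?

B: Begin with the drawing: `[CH2:6]1[CH2:3][N:1]([CH2:4][CH2:5][CH2:8]1)[C:7]1C(c2c(O)ccc(O)c2C(=O)[CH:2]=1)=O`

A: I read a quinone ring fused to a benzene ring, and that benzene ring carries two hydroxy groups. In the quinone ring, C7 and C2 share a double bond, with a carbonyl group beside each of them. N1 sits on C7, and C2 carries only hydrogen.

B: From N1 the saturated ring runs N1-C3-C6-C8-C5-C4 and returns to N1. Its carbons carry only hydrogens. The motion is a piperidine ring passing out of its chair.

A: Where do the numbers come from?

B: OrbMol v2 (a neural network potential) produced the structures and energies.

A: Which shapes mark the two ends, how does the ring pucker, and what happens to the bond angles at N1?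

B: The two minima are a chair and a twist-boat. The ring's puckering amplitude moves from 0.57 Å through 0.57 Å at the top to 0.78 Å. At the top the total of the bond angles around N1 comes to 353°; it is about 350° in the chair and about 355° in the twist-boat.

A: And the turn about C7-N1?

B: The tilt about C7-N1, counted from flat, is about 5° at the top. The potential approximates ωB97M-V in def2-TZVPD.

A: Now the energies along the path.

B: The scale is gas-phase electronic energy, from the starting form. The path carries a barrier of 9.8 kcal/mol and a barrier of 6.7 kcal/mol for the way back. The path was traced from one initial conformer. Counted from the start, the final form is 3.1 kcal/mol higher. The other chair lies beyond this step and was not computed.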